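As drawn, `C[C:7]#[C:1]C.C[B:6](C)[Br:9]>>C/[C:7](=[C:1](\C)[Br:9])[B:6](C)C` carries a methyl group on each of the carbons C7 and C1 and two methyl groups on the boron B6, whose third substituent is the bromine Br9. As drawn, from left to right, this step is a haloboration of an alkyne, boron and the halogen adding to one side over four centres. The alkyne `C[C:7]#[C:1]C` is a chain of four carbons, with its triple bond C7-C1 at the centre and no hydrogen on either alkyne carbon. Its partner `C[B:6](C)[Br:9]` is bromodimethylborane, with three bonds at B6 and no formal charge. Two bonds form, C7-B6 and C1-Br9, and one breaks, B6-Br9. Br9 passes from B6 to C1. The product `C[B:6](C)/[C:7](C)=[C:1](/C)[Br:9]` is an alkene: C7-C1 is drawn as a double bond, with B6 and a methyl group on C7, and Br9 and a methyl group on C1. The structures are the gas-phase ones throughout, and a solvent model is laid on them in single-point calculations; every barrier here is an electronic energy at B3LYP-D3(BJ)/def2-SVP; each barrier stands above the separated molecules. For this step a barrier of 9.4 kcal/mol in the gas phase stands beside one of 8.5 kcal/mol in a conductor-like polarizable continuum model of toluene: a change of -0.9 kcal/mol. Taking the 87 counted steps of the class together, the same change of medium shifts the barrier by -1.9 kcal/mol in the median, and by -3.0 kcal/mol to -0.9 kcal/mol in eight of ten; this step is one of the counted; it lies at the upper edge of that span. If a further step of this class is in question, take 1.9 kcal/mol off its barrier in the gas phase to estimate the one in the conductor-like model of toluene; the margin that goes with the estimate is 1.1 kcal/mol (so far does the span reach from its median); what the margin covers is the shift's spread among the counted steps, not a model's error; more than half of the median shift is margin here (1.1 kcal/mol of 1.9 kcal/mol): the direction carries to a further step, the size much less so. Worked through for this step, 9.4 kcal/mol less 1.9 kcal/mol equals 7.5 kcal/mol; the calculation in the conductor-like model of toluene gives 8.5 kcal/mol; the two lie 1.0 kcal/mol apart, inside the margin; the barrier in the gas phase, left as it is, lies 0.9 kcal/mol from the value computed in the conductor-like model of toluene: nearer than the rule's estimate.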